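`C[Si](C)(C)C[C@:2]1(C)[CH:4]=[CH:7][CH2:3]1`

A: Read the ring carbons one by one. C2 bears a methyl group and a trimethylsilylmethyl group, so the silicon stands one methylene away from the ring. C3, its neighbour on one side, is a bare methylene. C4, its neighbour on the other side, carries one hydrogen and a double bond to C7, which also carries one hydrogen and is bonded to C3.

B: Four different groups on C2, then: methyl, trimethylsilylmethyl, C3 and C4. What is the reaction as drawn?

A: The step as drawn is `C[Si](C)(C)C[C@:2]1(C)[CH:4]=[CH:7][CH2:3]1>>C[Si](C)(C)C/[C:2](C)=[CH:4]/[CH:7]=[CH2:3]`.

B: The reactant is a four-membered ring with one double bond, and the product is an open chain with two double bonds. Which ring bond breaks?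

A: C2-C3, the ring bond opposite the double bond, breaks. That is the one bond that breaks.

B: And the other three ring bonds?

A: C2-C4 rises to a double bond, C7-C3 rises to a double bond, and C4-C7 drops to a single bond. The chain runs C2, C4, C7, C3, with the single bond in the middle.

B: What do the ends of that chain look like?

A: C3 is a terminal methylene, joined to C7 alone. C2 is the substituted end: it keeps its methyl group and its trimethylsilylmethyl group, carries no hydrogen, and is no stereocentre in the product.

B: Which way does the group on silicon's side lie across the new double bond?

A: As drawn, the trimethylsilylmethyl group on C2 stands trans to C7 across C2-C4, and the methyl group stands cis to C7.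

B: Does silicon take part in any of this?

A: The silicon keeps its three methyl groups and its methylene, and none of its four bonds changes.

B: No structure was relaxed in a solvent: each number there rests on single points at the gas-phase geometries and is set against the gas phase; energies are electronic, at B3LYP-D3(BJ)/def2-SVP, the barrier counted from the minimum at the reactant end of the path; 0.5 kcal/mol or less counts as about the same.

A: The calculation gives this ring opening a barrier of 32.6 kcal/mol in the gas phase.

B: In acetonitrile the conductor-like model lowers the barrier by 0.3 kcal/mol and SMD raises it by 0.1 kcal/mol: both count as about the same as in the gas phase.

A: In toluene the conductor-like model lowers the barrier by 0.2 kcal/mol and SMD raises it by 0.3 kcal/mol: both count as about the same as in the gas phase.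

B: Acetonitrile and toluene leave the barrier about where the other does, 0.1 kcal/mol apart, both in the conductor-like model.

A: The charges are IAO charges.

B: The labelled atoms are the ring carbons C2, C3, C4 and C7 of the reactant as drawn, and at them C2-C3 breaks, C2-C4 rises to a double bond, C7-C3 rises to a double bond and C4-C7 drops to a single bond.

A: The labelled atoms bear about as much charge, whatever its sign, at the transition state as at the reactant end of the path.

B: In every 100 steps computed alike whose labelled atoms bear about as much charge, signs aside, at the transition state, acetonitrile in the conductor-like model lowers the barrier in 55, raises it in 12 and leaves it about the same in 33: this step belongs to the 33 with about the same barrier; in SMD acetonitrile leaves this step's barrier about the same.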